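Both paths start from the same molecule, `CO[C:7](=[CH2:6])[O:4][CH2:3][C:1](c1ccc(F)cc1)=[CH2:2]`, and both end at the same ester, `CO[C:7]([CH2:6][CH2:2][C:1](c1ccc(F)cc1)=[CH2:3])=[O:4]`. The change as a chemist draws it is `CO[C:7](=[CH2:6])[O:4][CH2:3][C:1](c1ccc(F)cc1)=[CH2:2]>>CO[C:7]([CH2:6][CH2:2][C:1](c1ccc(F)cc1)=[CH2:3])=[O:4]`. In the starting structure, C7 carries a methoxy group and O4 and is double-bonded to the methylene carbon C6. O4 is joined to the methylene carbon C3, and C3 is joined to C1. C1 carries the fluorophenyl ring and is double-bonded to the methylene carbon C2. That gives a chain of six atoms, C6, C7, O4, C3, C1 and C2, with C6 and C2 at its two ends.

One bond forms, C6-C2, and one breaks, O4-C3. C7-O4 rises to a double bond, which gives the carbonyl of the ester. C3-C1 rises to a double bond, and C3 becomes the methylene end of a new alkene. C6-C7 and C1-C2 each drop to a single bond. The fluorophenyl ring stays on C1 throughout, and the methoxy group stays on C7. C6 and C2 end up as neighbouring methylene carbons in the new chain.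

Every one of these changes belongs to both paths. On each path the reacting atoms form a ring of six atoms at the transition state. What separates the paths is the shape of that ring: on the boat path its atoms lie roughly as in the boat form of cyclohexane, and on the chair path roughly as in the chair form.

Before the two saddle points are compared, one note on terms: the bond orders are of Wiberg's kind, in the IAO basis and the charges are IAO charges, at B3LYP-D3(BJ)/def2-SVP. Three things are open. How far have C6-C2 and O4-C3 come at each saddle point? How high is each barrier? And where do the two transition states differ?

Take the boat path. Its optimised structure has C6-C2 at 2.49 Å and O4-C3 at 1.84 Å at the boat transition state. Which of the two bonds has come further at this point? At the boat transition state, C6-C2 is less advanced than O4-C3.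

Now the chair path, with the same six atoms and the same two bonds. The calculation has C6-C2 at 2.38 Å and O4-C3 at 1.80 Å at the chair transition state there. Along the reaction as a whole, the transition state is early in both paths.

For the energies, the setting, unless another is named: electronic energy, ωB97M-V/def2-TZVP//B3LYP-D3(BJ)/def2-SVP, the gas phase, with a barrier measured from the reactant at its lowest located minimum. Start and finish are shared, and the reaction energy in electronic energy between the reactant and the product, each at its lowest located minimum at ωB97M-V/def2-TZVP//B3LYP-D3(BJ)/def2-SVP in the gas phase on the boat path, -36.6 kcal/mol, and that on the chair path, -36.5 kcal/mol, are about the same. The barriers are the next thing to read. Between the two saddle points, from the boat path to the chair path the barrier in electronic energy above the reactant at its lowest located minimum at ωB97M-V/def2-TZVP//B3LYP-D3(BJ)/def2-SVP in the gas phase goes down by 1.8 kcal/mol, from 26.6 kcal/mol to 24.8 kcal/mol. Setting one path against the other, the chair path is favoured over the boat path, of the paths computed. A second pair of barriers comes from the method used for the geometries: the barrier in electronic energy above the reactant at its lowest located minimum at B3LYP-D3(BJ)/def2-SVP in the gas phase on the boat path, 21.8 kcal/mol, and that on the chair path, 21.2 kcal/mol, are about the same.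

Where do the two transition states differ? Three atoms of the ring can be set aside: the two paths are about the same in the charge on O4, the charge on C3 and the charge on C2, all at the transition state. C6 is the carbon that bonds to C2. At the two saddle points, the charge on C6 at the chair transition state, -0.36 e, is more positive than that at the boat transition state, -0.39 e. Then the two changing bonds, read side by side: C6-C2 at the boat transition state, 2.49 Å, is longer than that bond at the chair transition state, 2.38 Å, and O4-C3 at the boat transition state, 1.84 Å, is longer than that bond at the chair transition state, 1.80 Å. Does the C6-C2 distance at the transition state go along with the barrier here?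

In this pair the lower barrier in electronic energy above the reactant at its lowest located minimum at ωB97M-V/def2-TZVP//B3LYP-D3(BJ)/def2-SVP in the gas phase goes with the shorter C6-C2 distance at the transition state.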